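What does it cost a ring nitrogen to take the methyl carbon of chloromethane away from its chlorine?

The step as drawn is `N(S(C)(=O)=O)(S(C)(=O)=O)N1C[N:9]([C@@H](CC(C)C)C1=O)Cc1ccccc1.[CH3:6][Cl:5]>>CC(C)C[C@H]1C(=O)N(N(S(C)(=O)=O)S(C)(=O)=O)C[N@+:9]1(Cc1ccccc1)[CH3:6].[Cl-:5]`. What happens here is a halide displacement at carbon by a tertiary amine.

Which bonds change? One bond forms, N9-C6, and one breaks, C6-Cl5. Nothing else in the drawing is altered.

Which groups stand at the reacting atoms? The substrate holds a five-membered ring with a carbonyl group; the ring nitrogen next to that carbonyl bears a further nitrogen with two methanesulfonyl groups. N9 is the other ring nitrogen. Its three carbon neighbours are the ring methylene, the ring carbon with the isobutyl group, and the benzyl methylene. C6 carries three hydrogens beside Cl5. In the product N9 has four carbon neighbours and a formal positive charge, and Cl5 is a chloride anion.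

How long are the two bonds in the saddle point? The chloromethane has C6-Cl5 at 1.79 Å in the path's first minimum. The saddle point shows N9-C6 of length 1.87 Å and C6-Cl5 at 2.41 Å in the transition structure. The product has N9-C6 at 1.50 Å at the path's end.

Do N9, C6 and Cl5 lie in a line? The optimised structure shows an angle N9-C6-Cl5 of 172° at the saddle.

How much bond does each pair carry there? For this question, GFN2-xTB yielded both the charges and the Wiberg bond orders. The computation yields a bond order of 0.47 for N9-C6 at the transition state and a bond order of 0.45 for C6-Cl5.

Which partner gives electrons? The substrate has given up charge at the saddle point, and the chloromethane has taken up charge at the transition state.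

That leaves the opening question: how high is the saddle point? For this answer, values are gas-phase free energy (298 K and 1 atm, low modes after Grimme), counted from the separated molecules, if nothing else is said. OrbMol v2 (a neural network potential) yielded both geometries and energies. The step comes out with a 45.1 kcal/mol barrier. The path started from a single starting conformer. The potential approximates ωB97M-V in def2-TZVPD.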